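Shown `C[N:4]=[N+:1]=[N-:3].Fc1ccccc1[C:7]#[CH:6]>>C[n:4]1[n:1][n:3][cH:6][c:7]1-c1ccccc1F`, the forecaster thought of a slow step. As drawn, from left to right, this step is a 1,3-dipolar cycloaddition of an azide to an alkyne. Partner A is `C[N:4]=[N+:1]=[N-:3]`, which bears N1, N3 and N4, and partner B is `[CH:6]#[C:7]c1ccccc1F`, which bears C6 and C7.

As drawn, N4 carries the methyl group, N1 sits in the middle of the azide with the positive formal charge, and N3 stands at the far end with the negative one. C6 and C7 are joined by the triple bond; C6 carries a hydrogen and C7 carries the fluorinated ring. Two new bonds are needed, N4-C7 and N3-C6, and they close a ring of five atoms. In the product, N4 is bonded to N1 and to C7 and keeps its methyl group, C6 keeps its hydrogen, and C7 keeps the ring.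

The forecaster reasoned that an azide and a plain alkyne would be a poor orbital match. It reasoned that both partners would have to bend out of line. A ring with fluorine on it should lower the frontier orbitals of the alkyne slightly, and it should help a little. The forecaster argued that the methyl group on N4 would sit next to the ring on C7 and offset that gain. The forecaster judged that these effects would settle the height of the barrier. The forecaster expected N3-C6 to be the shorter of the two new bonds at the transition state, with N3 mistaken for the more nucleophilic end, which in an azide is the substituted nitrogen, here N4, and with C6 carrying only hydrogen. The forecaster expected N4-C7 to be the longer one, with the ring and the methyl group on its two ends. The forecaster concluded that the transition state would be early, with both new bonds still long and the whole step strongly exothermic.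

In the calculation, the path has a single stage. The optimised structure of the saddle point has an N4-C7 distance of 2.25 Å at the transition state. The forecast of 2.35 Å for N4-C7 proved 0.10 Å too long, which counts as a hit. At the other end of the azide, the same structure has an N3-C6 distance of 2.11 Å. The forecast of 2.20 Å for N3-C6 proved 0.09 Å too long, which counts as a hit. For scale, the calculation has an N4-C7 distance of 1.37 Å at the product end of the path and an N3-C6 distance of 1.36 Å.

Distances are one measure of how far the atoms have come, and bond orders are another. Here, the charges are IAO charges and the bond orders are of Wiberg's kind, in the IAO basis, at B3LYP-D3(BJ)/def2-SVP. The two new bonds stand at a bond order of 0.24 for N4-C7 at the transition state and a bond order of 0.34 for N3-C6. The bonds of the azide and the alkyne at that same point carry a bond order of 1.48 for N4-N1, a bond order of 2.09 for N1-N3 and a bond order of 2.49 for C7-C6. Put as progress, N4-C7 has covered 19% of the way to its product bond order, and N3-C6 has covered 24% of the way to its product bond order. On average the two forming bonds stand at 22% of their change in bond order, with a synchronicity of 0.89 at the transition state. The blind forecast that the transition state would be early holds: this is an early transition state.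

Now for the energies, where unless something else is named, barriers are counted from the separated molecules and given in electronic energy, in the gas phase, at ωB97M-V/def2-TZVP//B3LYP-D3(BJ)/def2-SVP. Over the whole step, the calculation has a reaction energy of -75.5 kcal/mol at ωB97M-V/def2-TZVP//B3LYP-D3(BJ)/def2-SVP in the gas phase, in electronic energy, between the separate, relaxed molecules of the two sides. The energy at the saddle point can be split by partner. The 18.6 kcal/mol of electronic energy to distort partner A, the 8.1 kcal/mol of electronic energy to distort partner B and the electronic interaction energy of -13.8 kcal/mol between them add up to the barrier of 12.9 kcal/mol in electronic energy above the separated molecules at B3LYP-D3(BJ)/def2-SVP in the gas phase. That leaves the height of the climb across the methods used. The barrier in electronic energy above the separated molecules in the gas phase, always with the saddle point and the minima on both sides as optimised at B3LYP-D3(BJ)/def2-SVP, comes to 12.9 kcal/mol at B3LYP-D3(BJ)/def2-SVP, 17.0 kcal/mol at B3LYP-D3(BJ)/def2-TZVP, 17.0 kcal/mol at M06-2X/6-31G(d), 16.8 kcal/mol at ωB97X-D/def2-SVP and 18.8 kcal/mol at ωB97M-V/def2-TZVP. The blind forecast of 25.0 kcal/mol for the barrier in electronic energy above the separated molecules at ωB97M-V/def2-TZVP//B3LYP-D3(BJ)/def2-SVP in the gas phase proved 6.2 kcal/mol too high.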